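I start with what the forecaster could see. It could see the structures, the bonds that change, the level, the medium and the question. It could see no number of the calculation. So I take up the same drawing and read it myself. The step as drawn: `C[C@@:5]1([CH:9]=O)[CH:1]=[CH:2][CH:4]=[C:7]1c1cccnc1>>C[C:5]1=[CH:1][CH:2]=[CH:4][C@:7]1(c1cccnc1)[CH:9]=O`.

Left side. The ring has five carbons. Its members run C5, C1, C2, C4, C7 and back to C5. C5 is the saturated one. It bears a methyl group and the formyl carbon C9. C1 and C2 share one double bond, and C4 and C7 share the other. C7 also bears the pyridyl group.

Right side. C7 is now the saturated carbon. It bears C9 and the pyridyl group. C5 keeps its methyl group and shares a double bond with C1. C2 and C4 share the second double bond. The formyl group has moved over by one ring position.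

So I write down what must change. C9-C7 forms. C9-C5 breaks. C5-C1 rises to a double bond. C4-C2 rises to a double bond. C7-C4 drops to a single bond. C2-C1 drops to a single bond. I commit to that reading and go on.

The step drawn here, read from left to right, is a [1,5]-sigmatropic shift of an acyl group around a cyclopentadiene ring.

Now I follow the forecaster. The forecaster pictured a bridging transition state with C9 partially bound to C5 and C7. It reasoned that the carbonyl carbon could accept electron density from the ring. It reasoned that the carbonyl oxygen should help hold the bridged arrangement together. The forecaster concluded that the barrier should lie below that of a simple alkyl migration. It guessed a figure for the barrier from this.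

Then it turned to the two ends of the step. The forecaster reasoned that the pyridyl group on C7 would lose its conjugation with the ring. It expected the methyl group on a double bond to give back a smaller stabilisation. The forecaster concluded that the step should be slightly uphill. It judged that the transition state should then be central.

Last came the geometry. The forecaster expected both partial bonds to be stretched past a normal single bond. It expected C9-C5 to be slightly longer than C9-C7 at the transition state. It guessed a figure for each of the two.

Now I open the calculation and take one item at a time. I begin with the outline of the path. The path has a single stage.

Next comes the height of the climb. I fix the convention for energies now: barriers are counted from the minimum at the reactant end of the path; unless something else is named they are given in electronic energy, in the gas phase, at ωB97M-V/def2-TZVP//B3LYP-D3(BJ)/def2-SVP. With that settled, I read the climb across several methods. The barrier in electronic energy above the minimum at the reactant end of the path in the gas phase, always with the saddle point and the minima on both sides as optimised at B3LYP-D3(BJ)/def2-SVP, comes to 16.7 kcal/mol at B3LYP-D3(BJ)/def2-SVP, 16.8 kcal/mol at B3LYP/6-31G(d), 16.0 kcal/mol at M06-2X/6-31G(d), 17.0 kcal/mol at ωB97X-D/def2-TZVP and 16.7 kcal/mol at ωB97M-V/def2-TZVP. The blind forecast of 24.0 kcal/mol for the barrier in electronic energy above the minimum at the reactant end of the path at ωB97M-V/def2-TZVP//B3LYP-D3(BJ)/def2-SVP in the gas phase lies 7.3 kcal/mol over the calculated value.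

I move on to the two ends of the path. Here I note a reaction energy in electronic energy between the minima at the two ends of the path at ωB97M-V/def2-TZVP//B3LYP-D3(BJ)/def2-SVP in the gas phase that comes to 3.4 kcal/mol.

Now the geometry. I start with C9-C5. The calculation has C9-C5 measuring 1.55 Å at the reactant end of the path. The saddle point shows C9-C5 measuring 1.92 Å at the transition state. The forecast of 2.16 Å for C9-C5 is 0.24 Å longer than the calculated value.

The other bond is C9-C7. The optimised structure has C9-C7 measuring 1.56 Å at the product end of the path. The saddle point shows C9-C7 measuring 1.90 Å at the transition state. The forecast of 2.12 Å for C9-C7 is 0.22 Å longer than the calculated value. I set the two side by side. C9-C7 at the transition state, 1.90 Å, and C9-C5, 1.92 Å, are about the same.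

I turn to the bonding. Here by bond order is meant the Wiberg bond order in the IAO basis, by charge the IAO charge, at B3LYP-D3(BJ)/def2-SVP. The saddle point carries C9-C5 with a bond order of 0.40 at the transition state and C9-C7 with a bond order of 0.44. Around the ring the calculation has C5-C1 with a bond order of 1.32 and C4-C2 with a bond order of 1.47. The remaining two ring bonds show C7-C4 with a bond order of 1.25 and C2-C1 with a bond order of 1.40.

I want progress in figures. C9-C5 stands at 58% of its change in bond order. C9-C7 stands at 47% of its change in bond order. The two forming and breaking bonds have made 53% of their change in bond order on average. Alongside these I note a synchronicity of 0.89 at the transition state.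

One question remains, the look of the saddle point. The blind forecast that the transition state would be central holds: the transition state is central.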